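`c1n[cH:4][n:6][n:2][cH:1]1.OC[C:5]#[CH:7]`

The bonds to make are C1-C7 and C4-C5, and the bonds to break are C1-N2 and N6-C4, in this reaction: `c1n[cH:4][n:6][n:2][cH:1]1.OC[C:5]#[CH:7]>>OC[c:5]1[cH:4]nc[cH:1][cH:7]1.[N:2]#[N:6]`. As drawn, from left to right, this step is a Diels-Alder reaction of a triazine or pyridazine with an alkyne in which dinitrogen leaves in the same kinetic step. From the saddle point the path followed at this level leads down to the aromatic ring and dinitrogen and passes the bicyclic adduct's geometry without stopping at a minimum. On the left stand two molecules. One is a triazine, a six-membered ring of three carbons and three nitrogens, in which N2 and N6 are neighbours, C1 is bonded to N2, and C4 lies between N6 and the third nitrogen. The other is propargyl alcohol, a three-carbon chain with a hydroxyl group on its methylene end and the triple bond C7-C5 at the far end. On the right stand two molecules as well: a pyridine carrying a hydroxymethyl group, and dinitrogen. C1 and C4 each carry one hydrogen, and they are the two ring carbons that take up the alkyne. C7 is the terminal alkyne carbon and carries a hydrogen, while C5 carries the hydroxymethyl group. The new ring runs C5, C4, the third nitrogen, the remaining triazine carbon, C1, C7: six members, one of them nitrogen. In it C7-C5 is a ring bond. N2, cut from C1, and N6, cut from C4, leave as dinitrogen, joined by a triple bond. A reaction energy is the difference between the separate, relaxed molecules of the two sides; one set of geometries, optimised at B3LYP-D3(BJ)/def2-SVP, serves both levels; the comparison is of electronic energies in the gas phase. This step's reaction energy is -101.2 kcal/mol at M06-2X/def2-TZVP and -102.2 kcal/mol at ωB97M-V/def2-TZVP; that is a shift of -1.0 kcal/mol. Among the 296 steps counted for this class, the shift has a median of -1.4 kcal/mol, eight of ten from -1.8 kcal/mol to -0.9 kcal/mol; this step is among those counted and lies inside that span. For a further step of this class, take 1.4 kcal/mol off the value at M06-2X/def2-TZVP, and the result estimates that step's reaction energy at ωB97M-V/def2-TZVP, give or take 0.5 kcal/mol (how far that span reaches from its median); such a margin covers the move from one level to the other and says nothing of the error left at the second. This step by the rule: -101.2 kcal/mol less 1.4 kcal/mol comes to -102.6 kcal/mol; the value computed at ωB97M-V/def2-TZVP is -102.2 kcal/mol, 0.4 kcal/mol away, inside the margin; taken over unchanged, the value at M06-2X/def2-TZVP would lie 1.0 kcal/mol from the one at ωB97M-V/def2-TZVP.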